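`C=C[C:4]#[N+:7][O-:5].COC(=O)[C:1](SC)=[CH2:2]`

Notes to self on the ring first: at the saddle point the reacting atoms C1, C2, O5, N7 and C4 make a ring of five atoms, and the ester carbonyl group is s-trans to the reacting C1-C2 double bond. The whole step is `C=C[C:4]#[N+:7][O-:5].COC(=O)[C:1](SC)=[CH2:2]>>C=C[C:4]1=[N:7][O:5][CH2:2][C@@:1]1(SC)C(=O)OC`.

What the drawings say. One partner, `C=C[C:4]#[N+:7][O-:5]`, has a vinyl group on C4, then N7 with a formal plus charge and O5 with a formal minus charge. The other partner, `COC(=O)[C:1](SC)=[CH2:2]`, is an alkene whose C1 carries both a methylthio group and a methyl ester group, while C2 is a plain methylene end. C4-C1 forms and O5-C2 forms. C4-N7 is drawn triple on the left and double in `C=C[C:4]1=[N:7][O:5][CH2:2][C@@:1]1(SC)C(=O)OC`. C1-C2 drops to a single bond. In the product C1 is a carbon with four different neighbours, none of them hydrogen, and both formal charges are gone.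

The saddle point and the minima on both sides were optimised at B3LYP-D3(BJ)/def2-SVP in the gas phase. Every other level below is a single point on those structures.

Questions to keep in mind. How high is the climb from the two free molecules? How does that number differ when the same structures get another basis set, or another functional together with that basis set?

Convention before any energy: unless something else is named, an energy here is an electronic energy at B3LYP-D3(BJ)/def2-SVP in the gas phase, and a barrier is counted from the separated molecules. For the climb at the geometry's own level the calculation gives a 6.2 kcal/mol barrier in electronic energy above the separated molecules at B3LYP-D3(BJ)/def2-SVP in the gas phase. The matching number for the whole step is a reaction energy of -40.6 kcal/mol in electronic energy between the separate, relaxed molecules of the two sides at B3LYP-D3(BJ)/def2-SVP in the gas phase.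

Next, same functional, other basis set. The single points yield a 5.3 kcal/mol barrier in electronic energy above the separated molecules at B3LYP-D3(BJ)/6-31G(d)//B3LYP-D3(BJ)/def2-SVP in the gas phase. As for the shift, going from B3LYP-D3(BJ)/def2-SVP to B3LYP-D3(BJ)/6-31G(d)//B3LYP-D3(BJ)/def2-SVP, in electronic energy in the gas phase, moves the barrier, counted from the separated molecules, by 0.9 kcal/mol, which counts as about the same. The step as a whole comes out with a reaction energy of -43.2 kcal/mol in electronic energy between the separate, relaxed molecules of the two sides at B3LYP-D3(BJ)/6-31G(d)//B3LYP-D3(BJ)/def2-SVP in the gas phase.

Then the other functional with that second basis set. Here I get a 9.8 kcal/mol barrier in electronic energy above the separated molecules at M06-2X/6-31G(d)//B3LYP-D3(BJ)/def2-SVP in the gas phase, and for the whole step a reaction energy of -49.2 kcal/mol in electronic energy between the separate, relaxed molecules of the two sides at M06-2X/6-31G(d)//B3LYP-D3(BJ)/def2-SVP in the gas phase. Against the geometry's own level, going from B3LYP-D3(BJ)/def2-SVP to M06-2X/6-31G(d)//B3LYP-D3(BJ)/def2-SVP, in electronic energy in the gas phase, raises the barrier, counted from the separated molecules, by 3.6 kcal/mol.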